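What happens to a fragmentation when you swap the group on the carbon that is about to lose a bond?

Look at the two molecules with me. The but-2-en-2-yl member is `[H]/N=C/C(=C)/C(C)=C/C`, and its labelled reaction is `[H]/[N:3]=[CH:5]/[C:8](/C(C)=C/C)=[CH2:4]>>[NH2+:3]=[CH-:5].C/C=C(\C)[C:8]#[CH:4]`. The 1-aminovinyl member is `[H]/[N:3]=[CH:5]/[C:8](=[CH2:4])C(=C)N`. Both molecules hold this chain: an imine nitrogen N3, its carbon C5, then C8, and a terminal methylene carbon C4 that carries H4.

Where does the changed group sit? It sits on C8. That atom is one of the reacting atoms itself: C8-C5 breaks, and C8 ends up in the alkyne `C#C/C(C)=C/C` or `C#CC(=C)N`. The other fragment, `[CH-]=[NH2+]`, is common to both reactions.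

What else has to happen? H4 has to travel. The bond C4-H4 breaks, and the bond N3-H4 forms.

That leaves you with several open questions. How high is the barrier in each member? How does the cleavage at C8 look at each saddle point? How is the hydrogen shared between C4 and N3 there? Where does each step end in energy?

Before any energy, a word on conventions: energies are given in electronic energy at ωB97M-V/def2-TZVP//B3LYP-D3(BJ)/def2-SVP in the gas phase, unless something else is named, and a barrier is counted from the minimum at the reactant end of the path.

Now the barrier. In the calculation, going from the but-2-en-2-yl member to the 1-aminovinyl member raises the barrier in electronic energy above the minimum at the reactant end of the path at ωB97M-V/def2-TZVP//B3LYP-D3(BJ)/def2-SVP in the gas phase by 1.5 kcal/mol, from 86.3 kcal/mol to 87.8 kcal/mol.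

Next you turn to the saddle points, and for that you need one more convention: the bond orders are of Wiberg's kind, in the IAO basis, at B3LYP-D3(BJ)/def2-SVP.

The group stands on C8. The bond to ask about is C8-C5, and with it the two bonds to H4. Set side by side, the two members are about the same in the N3-H4 distance, the C8-C5 distance, the C4-H4 distance, the mean share of their change in bond order that the three forming and breaking bonds have made and the synchronicity, all at the transition state.

How is the hydrogen placed between its two partners? The computed bond orders say that at the transition state of the but-2-en-2-yl member, C4-H4 and N3-H4 are about equally far along. Do the same check for the amino compound, and you find that at the transition state of the 1-aminovinyl member, C4-H4 and N3-H4 are about equally far along.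

Where on the path does the saddle point lie? According to the computed structures, the transition state is late in both members.

And where does each step end? Here the reaction energy in electronic energy between the minima at the two ends of the path at ωB97M-V/def2-TZVP//B3LYP-D3(BJ)/def2-SVP in the gas phase for the but-2-en-2-yl member, 69.4 kcal/mol, and that for the 1-aminovinyl member, 68.7 kcal/mol, are about the same.

One more look at the two barriers. The but-2-en-2-yl compound has a barrier of 85.5 kcal/mol in electronic energy above the minimum at the reactant end of the path at B3LYP-D3(BJ)/def2-SVP in the gas phase for the but-2-en-2-yl member. The 1-aminovinyl compound comes to a barrier of 86.9 kcal/mol in electronic energy above the minimum at the reactant end of the path at B3LYP-D3(BJ)/def2-SVP in the gas phase for the 1-aminovinyl member.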